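How long is the new bond at the top of the barrier in this step? Take the drawing and read it with me from left to right: `CC(=O)OC[C:1]([C-:6](C#N)[N+:7](c1ccccc1)=[CH2:4])=[O:2]>>CC(=O)OC[C:1]1=[C:6](C#N)[N:7](c2ccccc2)[CH2:4][O:2]1`. As drawn, from left to right, this step is a ring closure of an acyl azomethine ylide to a 4-oxazoline.

What do you see on the left? C6 carries a formal negative charge and a cyano group. N7 carries a formal positive charge and a phenyl ring, and it is double-bonded to the methylene end, C4. C6 is also bonded to C1, the carbonyl carbon, which has its double bond to O2 and which also holds a side chain with the ester group. Now look at the right side. The product carries a five-membered ring.

Which bond is new? C4-O2 forms, and nothing is drawn as breaking. What happens to the rest? C6-C1 rises to a double bond, N7-C4 drops to a single bond, and C1-O2 drops to a single bond. Three questions are open for you: how far has C4-O2 come at the saddle point, do the other bonds move with it, and how high is the climb?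

Start with the distance: the calculation finds C4-O2 at 2.01 Å at the transition state, against C4-O2 at 1.46 Å at the product end of the path. How far along is that in bonding terms? Charges are IAO charges and bond orders are Wiberg bond orders in the IAO basis, at B3LYP-D3(BJ)/def2-SVP. The forming bond stands at a bond order of 0.38 for C4-O2 at the transition state, and C4-O2 has covered 36% of the way to its product bond order. What about the bonds that change order around it? You read a bond order of 1.36 for C6-C1, a bond order of 1.41 for N7-C4 and a bond order of 1.44 for C1-O2.

What do the two atoms that meet do in charge on the way up? At one end of the new bond you have C4 with a charge of -0.15 e at the reactant end of the path and C4 with a charge of -0.02 e at the transition state. At the other end you have O2 with a charge of -0.47 e at the reactant end of the path and O2 with a charge of -0.43 e at the transition state.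

Do the bonds change in separate phases? Along the path the bonds change in one stage. And where between reactant and product does this saddle point lie? This is an early transition state.

Now for the height. Unless the sentence names something else, read every energy as electronic energy at B3LYP-D3(BJ)/def2-TZVP on geometries from B3LYP-D3(BJ)/def2-SVP in the gas phase and every barrier as measured from the minimum at the reactant end of the path. How high is the climb to the saddle point? The calculation gives a 4.5 kcal/mol barrier at B3LYP-D3(BJ)/def2-TZVP//B3LYP-D3(BJ)/def2-SVP in the gas phase, in electronic energy, above the minimum at the reactant end of the path. And where does the step end? It closes with a reaction energy of -5.8 kcal/mol at B3LYP-D3(BJ)/def2-TZVP//B3LYP-D3(BJ)/def2-SVP in the gas phase, in electronic energy, between the minima at the two ends of the path.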